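`[CH3:2][N:7]1[CH2:9][CH2:1][N:8]([C:6](=[O:3])CSc2sc3c(n2)cccc3)[CH2:5][CH2:4]1`

A benzene ring is fused to a thiazole ring, and the resulting benzothiazole carries a sulfur on the carbon between its ring sulfur and ring nitrogen. That sulfur leads through a methylene group to the carbonyl carbon C6, which is bonded to N8 of a piperazine ring. `[CH3:2][N:7]1[CH2:9][CH2:1][N:8]([C:6](=[O:3])CSc2sc3c(n2)cccc3)[CH2:5][CH2:4]1` The moving part is the piperazine ring, read in order as C4-C5-N8-C1-C9-N7, with N7 bonded back to C4. No bond forms or breaks: this is a piperazine ring moving out of its chair. The fused rings lie outside this chain of atoms, the methyl carbon C2 hangs on N7, and the carbonyl carbon C6 hangs on N8. C2 on N7 is axial in the starting chair. The path starts from this chair, which need not be the lower one. From the chair the ring moves to a boat-like form. The neural network potential OrbMol v2 provided both energies and geometries.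

The forecaster, shown only the drawing and the motion, judged the starting chair not the best one, as the methyl C2 pressed against the axial hydrogens on C1 and C5, and that strain lifted the reference point for both the barrier and the end energy. N8 was taken as an amide nitrogen held flat by its carbonyl, and twisting the ring around that corner was reasoned to cost less than at a pyramidal centre. Strain between the amide and the methylenes C1 and C5 was thought to change little along the path, and the benzothiazole arm was judged too remote to matter beyond weak contacts. From the usual climb of a plain saturated ring, the forecaster subtracted for the softer torsions at the ring nitrogens, the flat amide and the part of the methyl strain that eased as the ring flattened at N7. For the end point, the forecaster began from the usual height of a twist-boat over a relaxed chair and took off some of it for the methyl's move to a roomier pseudo-equatorial position.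

The calculation followed the ring along this path. The measure is gas-phase electronic energy, from the first minimum, where nothing else is named. The ring makes a climb of 5.2 kcal/mol in electronic energy to the saddle point. A single initial conformer lies behind the barrier. The guess of 8.5 kcal/mol for the barrier in electronic energy proved 3.3 kcal/mol too high. The second minimum sits 2.9 kcal/mol above the first in electronic energy. On the end minus the start in electronic energy the forecaster gave 3.5 kcal/mol, which is 0.6 kcal/mol too high. The potential imitates ωB97M-V in def2-TZVPD. The boat-like form faces a barrier of 2.3 kcal/mol in electronic energy for the way back. The same crossing from the chair carries a barrier of 5.5 kcal/mol in free energy at 298 K, low modes treated after Grimme. In free energy at 298 K, end minus start is 2.6 kcal/mol. In the chair the total pucker of the ring is 0.52 Å, at the saddle point 0.58 Å, in the boat-like form 0.71 Å. The sum of the three bond angles at N7 moves from about 335° through 336° at the transition state to about 335°. The tilt about N8-C6, counted from flat, is about 0° in the transition state. Other ways out of this chair, and the other chair, were not computed.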